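Which bonds have to be made and broken, and between which labelled atoms, in `C[N-:1][N+:9]#[C:5]C(F)(F)F.CCC[CH:8]=[CH2:6]>>CCC[C@@H:8]1[C:5](C(F)(F)F)=[N:9][N:1](C)[CH2:6]1`?

As drawn, from left to right, this step is a 1,3-dipolar cycloaddition of a nitrile imine to an alkene.

C5-C8 and N1-C6 are the two new bonds on the product side. No pair of atoms bonded on the left is parted on the right. C8-C6, double in the alkene, drops to a single bond. C5-N9 is triple on the left and double on the right.

What stands on each side? On the left are two molecules. One is the nitrile imine `C[N-:1][N+:9]#[C:5]C(F)(F)F`, a chain of C5, N9 and N1 with a formal positive charge on N9 and a formal negative charge on N1. The other is the alkene `[CH2:6]=[CH:8]CCC`, with C6 as its methylene end. On the right is one molecule, `CCC[C@H:8]1[CH2:6][N:1](C)[N:9]=[C:5]1C(F)(F)F`, with a five-membered ring running C5, N9, N1, C6, C8 and with no formal charges.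

What sits at the reacting atoms? C5 carries the trifluoromethyl group, and N1 carries a methyl group. N9 carries no substituent. C8 carries a propyl group and one hydrogen, and in the product it is a stereocentre, drawn as one enantiomer.

Both levels are run on one set of geometries, from B3LYP-D3(BJ)/def2-SVP; electronic energies in the gas phase are used throughout; a reaction energy is the difference between the separate, relaxed molecules of the two sides. The reaction energy of this step is -71.0 kcal/mol at B3LYP-D3(BJ)/def2-SVP, -62.8 kcal/mol at B3LYP-D3(BJ)/def2-TZVP; the shift is +8.2 kcal/mol. Within the class, over 323 counted steps, the median shift is +6.8 kcal/mol, with eight of ten between +5.8 kcal/mol and +9.1 kcal/mol; among those counted, this step lies inside that span. With a further step of this class in hand, add 6.8 kcal/mol to the value at B3LYP-D3(BJ)/def2-SVP, and the result estimates its reaction energy at B3LYP-D3(BJ)/def2-TZVP, with a margin of 2.3 kcal/mol (how far the span above reaches from its median); that margin is on the change of level alone. Worked on this step, -71.0 kcal/mol plus 6.8 kcal/mol makes -64.2 kcal/mol; the calculation at B3LYP-D3(BJ)/def2-TZVP has -62.8 kcal/mol, 1.4 kcal/mol away, inside the margin. With the geometries unchanged, a better level, ωB97M-V/def2-TZVP, gives this step a reaction energy of -74.9 kcal/mol.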